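`[CH:6]#[N+:3][NH-:9].CC(C)(C)[CH:5]=[CH2:8]`

A tert-butyl group sits on C5, one of the two alkene carbons, and every other substituent on the reacting atoms is hydrogen: `[CH:6]#[N+:3][NH-:9].CC(C)(C)[CH:5]=[CH2:8]>>CC(C)(C)[C@@H:5]1[NH:9][N:3]=[CH:6][CH2:8]1`. As drawn, from left to right, this step is a 1,3-dipolar cycloaddition of a nitrile imine to an alkene.

One partner, `[CH:6]#[N+:3][NH-:9]`, is the nitrile imine, a chain of three heavy atoms running C6, N3, N9. C6 bears one hydrogen and is joined to N3 by a triple bond. N3 bears no hydrogen and carries a formal positive charge. It is singly bonded to N9, which bears one hydrogen and carries a formal negative charge. The two ends of this chain, C6 and N9, hold no carbon substituent. The other partner, `[CH2:8]=[CH:5]C(C)(C)C`, is a terminal alkene with a double bond between C5 and C8. C8 is a methylene end with two hydrogens. C5 bears one hydrogen and the tert-butyl group, whose quaternary carbon is bonded directly to C5.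

Two bonds form: C6-C8 joins the carbon end of the nitrile imine to the methylene end of the alkene, and N9-C5 joins the nitrogen end to the alkene carbon that bears the tert-butyl group. Of the two ways of pairing the ends, this is the one drawn. C8-C5 drops to a single bond, and C6-N3 is a double bond in the product, where it was triple in the nitrile imine. The product, `CC(C)(C)[C@H:5]1[CH2:8][CH:6]=[N:3][NH:9]1`, carries no formal charges. New in it is a five-membered ring of three carbons and two nitrogens, with the tert-butyl group on C5, a stereocentre drawn in one configuration.

On geometries from B3LYP-D3(BJ)/def2-SVP throughout: electronic energies in the gas phase, with barriers from the separated molecules. This step's barrier is 4.2 kcal/mol at B3LYP-D3(BJ)/def2-SVP and 7.8 kcal/mol at ωB97M-V/def2-TZVP: it moves by +3.6 kcal/mol. Eight of ten of the 173 steps of its class computed alike show a move between +3.0 kcal/mol and +5.3 kcal/mol, with a median of +3.7 kcal/mol: this step lies inside that span. In eight of ten or more of these steps the class's median, added to the barrier at B3LYP-D3(BJ)/def2-SVP, gave the barrier at ωB97M-V/def2-TZVP to within 1.6 kcal/mol: on a next step of the class computed alike allow for that much. Held against this step: the sum, 7.9 kcal/mol, lies 0.1 kcal/mol from the barrier at ωB97M-V/def2-TZVP, 7.8 kcal/mol: inside the allowance.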